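Six bonds change in `CCC[C:1]1=[C:2](OC)[CH2:3][C:4](=O)[O:9][CH2:8]1>>CCC[C:1]([C:2](OC)=[CH2:3])=[CH2:8].O=[C:4]=[O:9]`, and the labels name every one of them. C3-C4 breaks. C8-O9 breaks. Those are the two bonds lost, and no bond appears between atoms that stand unbonded in the reactant. C3-C2 rises to a double bond, C1-C8 rises to a double bond, and O9-C4 rises to a double bond. C2-C1 drops to a single bond.

The reactant `CCC[C:1]1=[C:2](OC)[CH2:3][C:4](=O)[O:9][CH2:8]1` is a six-membered ring of five carbons and one oxygen. Going round it from C1, the atoms are C2, C3, C4, O9 and C8, and C8 links back to C1. C1 carries the propyl group and shares the one carbon-carbon double bond of the ring with C2, which carries the methoxy group. C3 is a methylene group between C2 and the carbonyl carbon C4. C4 holds its carbonyl oxygen and the ring oxygen O9, so the ring contains an ester group. O9 is joined to C8, a second methylene group.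

Cut at those two breaking bonds, the ring falls into two fragments. One fragment is C4 with its two oxygens, which is carbon dioxide, `O=C=O`. The other is the chain of four carbons C8, C1, C2 and C3, which is the diene `[CH2:8]=[C:1](CCC)[C:2](=[CH2:3])OC`. Its methylene ends are C8 and C3, the propyl group stays on C1, and the methoxy group stays on C2. Every one of the six ring bonds is among the bonds that change, and the bonds of the propyl and methoxy groups are not. How high is the barrier that separates this ring from the diene and carbon dioxide?

Energies are electronic, at B3LYP-D3(BJ)/def2-SVP; the barrier is counted from the minimum at the reactant end of the path; each number in a solvent rests on single points at the gas-phase geometries and is set against the gas phase; 0.5 kcal/mol or less counts as about the same. The calculation gives this step a barrier of 28.7 kcal/mol in the gas phase. For acetonitrile, the conductor-like model lowers the barrier by 4.6 kcal/mol; SMD lowers it by 3.5 kcal/mol. For toluene, the conductor-like model lowers the barrier by 2.5 kcal/mol; SMD lowers it by 1.4 kcal/mol. Acetonitrile leaves the barrier 2.1 kcal/mol below where toluene leaves it, both in the conductor-like model. The charges are IAO charges. The labelled atoms are C1, C2, C3, C4, C8 and O9 of the ring as drawn, and the bonds that change at them are C3-C4 and C8-O9, which break, and C3-C2, C1-C8, O9-C4 and C2-C1, which change their order. The labelled atoms bear 0.33 e more charge, whatever its sign, at the transition state than at the reactant end of the path. Of every 100 steps computed alike whose labelled atoms bear over 0.10 e more charge, signs aside, at the transition state, acetonitrile in the conductor-like model lowers the barrier in 64, leaves it about the same in 20 and raises it in 16: this step is one of the 64 with the lower barrier; in SMD acetonitrile lowers this step's barrier.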